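A quinoline and a naphthalene, joined by one single bond from carbon to carbon: that is where your question, what it takes to swing one ring past the other, begins. Here is molecule A, `CCN(CC)C(=O)[O:7][c:1]1ccc2cccn[c:4]2[c:5]1-[c:2]1[c:3]2ccccc2cc[cH:8]1`, with a diethylcarbamate hanging from the quinoline through its oxygen and the quinoline nitrogen bonded to C4. Its partner pairs a naphthalene with an imidazole fused to a pyridine, and here the single bond runs from a ring nitrogen of the imidazole to a naphthalene carbon. That is molecule B, `C[C@@H](C(=O)O)[O:10][c:13]1nc2cncc[c:9]2[n:15]1-[c:12]1[c:11]2ccccc2c(C2CC2)c[cH:16]1`, with a propanoic acid unit held on the imidazole through an oxygen and a cyclopropyl group across the ring from C12.

What the drawings share at the moving part is a naphthalene carbon at one end of the axis and a fused ring system at the other. What differs is the atom at that other end: C5 is a carbon in a ring of the quinoline, whereas N15 is a nitrogen in the imidazole. The step, each time, is the passage of two linked aromatic rings through a common plane. A word now on where the figures come from. Both energies and geometries were computed with a neural network potential named OrbMol v2.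

Take molecule A first, and walk around its axis. Around C5-C2 of molecule A, C4 belongs to a fused ring, C1 bears a carbamate oxygen, C8 bears a hydrogen and C3 belongs to a fused ring. Those four atoms are the ones that have to get past each other. At the transition state C1 of molecule A faces C8 and C4 faces C3. Watch the angle as you go. The twist of one ring against the other of molecule A moves from about 85° through 12° at the saddle to about 85°. Where C1 of molecule A passes C8, O7···H8 closes to 2.16 Å at the saddle.

Now the energies, and the convention that fixes them. Barriers start from the first minimum, in gas-phase electronic energy. The turn carries the molecule over a saddle point 36.4 kcal/mol above the start for molecule A. One starting conformer of each molecule was followed. Past the top, the rings settle into the form it reaches, drawn alike with the form it leaves. The end of molecule A lies at 0.6 kcal/mol against the start, which counts as level.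

Do the same walk for molecule B, this time swinging the imidazole past the naphthalene. Next to the axis of molecule B, C13 bears an ether oxygen, C9 belongs to a fused ring, C11 belongs to a fused ring and C16 bears a hydrogen. At the transition state C13 of molecule B faces C16 and C9 faces C11. The twist of one ring against the other of molecule B is about 65° in the form it leaves, 20° at the transition state and about 65° in the form it reaches. At the transition state, where C13 of molecule B meets C16, O10···H16 is down to 2.10 Å. The same walk costs a barrier of 28.7 kcal/mol for molecule B. The end minus the start of molecule B comes to 0.4 kcal/mol, and the two count as level.

All of these energies rest on one reference standard. The potential approximates ωB97M-V with def2-TZVPD. Keep the coverage in view as well. A single saddle point was found per molecule, and others may exist. Now your comparison, read straight across the two saddle points. From molecule B to molecule A the barrier goes up by 7.7 kcal/mol. Before you pin that gap on the axis, look back at the drawings: quinoline against imidazole, carbamate against acid, a cyclopropyl group on one naphthalene only. These are different molecules, so a gap in barrier need not come from the axis alone.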